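`COc1ccc([C:7](/[CH:9]=[CH:4]\[CH3:5])=[O:3])cc1>>COc1ccc(/[C:7](=[CH:9]/[CH:4]=[CH2:5])[OH:3])cc1`

`Brc1ccc([C:7](/[CH:9]=[CH:4]\[CH3:5])=[O:3])cc1>>Brc1ccc(/[C:7](=[CH:9]/[CH:4]=[CH2:5])[OH:3])cc1`

One class holds both reactions shown: taken from left to right as drawn, either one is a [1,5] sigmatropic shift of hydrogen from a methyl group, cis to the carbonyl group, to the oxygen of an enone or enal, giving a dienol.

In the 4-methoxyphenyl member and the 4-bromophenyl member alike, the reacting atoms are the same: a chain of four carbons, C5, C4, C9 and C7, with O3 on C7 and H5 on C5. On the left-hand side of each reaction stands an enone. C7 is the carbonyl carbon, double-bonded to O3, C9 and C4 are joined by a carbon-carbon double bond, and C5 is a methyl carbon that carries H5. On the right-hand side stands a dienol, with a hydroxyl group on C7 and a methylene end at C5. The H5-O3 bond is new on the right-hand side, and the H5-C5 bond is gone. C5-C4 rises to a double bond, and C9-C7 rises to a double bond. C4-C9 drops to a single bond, and C7-O3 drops to a single bond. One group is changed from member to member: the aryl group on C7, 4-methoxyphenyl in one and 4-bromophenyl in the other. On both sides, this group stands directly on C7, an atom whose bonds change. Its methoxy group or bromine atom lies further off, on the ring carbon opposite the one bonded to C7.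

The structures of reactants and products were optimised once, in the gas phase, and both media use them; two reaction energies within 1.0 kcal/mol of each other are too close to call; otherwise the more negative one is named as the lower; right-hand side less left-hand side, taken between the reactant and the product, each at its lowest located minimum: that is either member's reaction energy; neither the kind of energy nor the level changes: each number is an electronic reaction energy at B3LYP-D3(BJ)/def2-SVP. The 4-methoxyphenyl member has a reaction energy of 10.7 kcal/mol in the gas phase, the 4-bromophenyl member one of 9.8 kcal/mol; with a difference of 0.9 kcal/mol no lower member is named. Taken in a conductor-like polarizable continuum model of acetonitrile, the reaction energy is 10.0 kcal/mol in the 4-methoxyphenyl member's case and 8.7 kcal/mol in the 4-bromophenyl member's, so that the 4-bromophenyl member lies 1.3 kcal/mol lower. On paper, the 4-bromophenyl member's reaction forwards and the 4-methoxyphenyl member's backwards add up to an exchange, whose energy is the 4-bromophenyl member's reaction energy less the 4-methoxyphenyl member's. The step from the gas phase to the conductor-like model of acetonitrile changes the reaction energy of the 4-methoxyphenyl member by -0.7 kcal/mol and that of the 4-bromophenyl member by -1.1 kcal/mol; the difference between the two changes by 0.4 kcal/mol, from -0.9 kcal/mol to -1.3 kcal/mol. The count for this class covers 148 pairs built from 120 reactions: a reaction energy shifts by 1.1 kcal/mol in the median, a difference by 0.3 kcal/mol (sizes only); eight in ten differences change by 0.7 kcal/mol at most; ranking is possible in the gas phase for 89 pairs: in the conductor-like model of acetonitrile the ranking comes out the same in 85, opposite in none, too close to call in 4; this pair was itself counted for the class. On a further pair from this class, the difference in the conductor-like model of acetonitrile can be put equal to the one in the gas phase, a rule that is off by 0.7 kcal/mol or less eight times out of ten; of the 89 ranked pairs the ranking survives in 85; single reaction energies are shifted at least twice as much, 1.1 kcal/mol against 0.3 kcal/mol in the median; whether the continuum model is right in itself, these counts do not say. In this pair the difference changes by 0.4 kcal/mol, within the rule's 0.7 kcal/mol; the call is too close in the gas phase; in the conductor-like model of acetonitrile the lower reaction energy belongs to the 4-bromophenyl member.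

How often such an estimate holds was counted on some computed cases of the class; for further cases it may hold less often.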